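The bonds to be made and broken can be read from the labelled reaction: `C[C:9](Cl)=[C:2]=O.C1C[CH:8]=[CH:7]1>>C[C@:9]1(Cl)[C:2](=O)[C@@H:7]2CC[C@H:8]12`. The step drawn here, read from left to right, is a [2+2] cycloaddition of a ketene with an alkene to a cyclobutanone. Two bonds have to form, C9-C8 and C2-C7, and each joins a carbon of one molecule to a carbon of the other. Two further bonds change in order: C9-C2 drops to a single bond, and C7-C8 drops to a single bond. The ketene `C[C:9](Cl)=[C:2]=O` carries both of its double bonds on C2, one to C9 and one to the oxygen atom. C9 is the substituted end of this unit: it bears a methyl group and a chlorine atom, and both stay on it through the step. The alkene `[CH:8]1=[CH:7]CC1` is cyclobutene, a four-membered ring in which the double bond joins C7 and C8. Each of these two carbons bears one hydrogen atom and one methylene group of the ring, and the two methylene groups are bonded to each other. In the alkene taken alone, C7 and C8 carry the same substituents, and only the labels tell them apart. The product `C[C@:9]1(Cl)[C:2](=O)[C@@H:7]2CC[C@@H:8]21` holds a new four-membered ring made up of C9, C2, C7 and C8. This cyclobutanone ring has its carbonyl group at C2 and shares the C7-C8 bond with the ring that came from cyclobutene. C9 is now a quaternary carbon, bearing the methyl group, the chlorine atom, C2 and C8. Counted from the separated molecules: electronic energies, gas phase, geometries from B3LYP-D3(BJ)/def2-SVP throughout. This step's barrier reads 7.1 kcal/mol at B3LYP-D3(BJ)/def2-SVP and 12.6 kcal/mol at ωB97M-V/def2-TZVP, a move by +5.5 kcal/mol. In its class, 86 steps computed alike, the same change comes to +5.5 kcal/mol in the median and to between +4.8 kcal/mol and +6.7 kcal/mol in eight of ten: this step lies inside that span. For a next step of this class computed alike: add the class's median to the barrier at B3LYP-D3(BJ)/def2-SVP and allow for 1.2 kcal/mol: so near the sum came to the barrier at ωB97M-V/def2-TZVP in eight of ten or more of these steps. For this step too the sum came within the allowance: 12.6 kcal/mol, 0.0 kcal/mol from its barrier at ωB97M-V/def2-TZVP.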